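`COC(=O)O[C:9]1=[CH:7][CH2:3][N:2]=[N:6][CH2:4]1`

A: Two bonds have to break, C3-N2 and C4-N6. Then C3-C7 rises to a double bond, C9-C4 rises to a double bond, C7-C9 drops to a single bond, and N6-N2 rises to a triple bond.

B: So the ring opens? What comes out of it?

A: The reactant `COC(=O)O[C:9]1=[CH:7][CH2:3][N:2]=[N:6][CH2:4]1` has a ring of six atoms. It splits into `N#N` and `[CH2:3]=[CH:7][C:9](=[CH2:4])OC(=O)OC`, and the carbonate group stays on C9.

B: How high is the saddle point of this step, and is there one number for that height?

A: Fix the convention: barriers are counted from the reactant at its lowest located minimum; unless something else is named they are given in electronic energy, in the gas phase, at ωB97M-V/def2-TZVP//B3LYP-D3(BJ)/def2-SVP. For this step the calculation gives a barrier of 13.0 kcal/mol in electronic energy above the reactant at its lowest located minimum at ωB97M-V/def2-TZVP//B3LYP-D3(BJ)/def2-SVP in the gas phase.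

B: That is the bare electronic energy. What comes out once zero-point energy is included?

A: Zero-point energy is the vibrational energy a molecule keeps even in its lowest state. Including it, the step has a barrier of 11.1 kcal/mol in electronic energy with zero-point energy above the reactant at its lowest located minimum at ωB97M-V/def2-TZVP//B3LYP-D3(BJ)/def2-SVP in the gas phase.

B: Then enthalpy?

A: Next comes a barrier of 11.3 kcal/mol in enthalpy above the reactant at its lowest located minimum at ωB97M-V/def2-TZVP//B3LYP-D3(BJ)/def2-SVP in the gas phase.

B: And free energy, with the harmonic treatment?

A: The step then shows a barrier of 11.1 kcal/mol in free energy (harmonic, 1 atm) above the reactant at its lowest located minimum at ωB97M-V/def2-TZVP//B3LYP-D3(BJ)/def2-SVP in the gas phase.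

B: What happens with the low modes treated differently?

A: Treated that way, the step has a barrier of 11.1 kcal/mol in free energy (low modes after Grimme, 1 atm) above the reactant at its lowest located minimum at ωB97M-V/def2-TZVP//B3LYP-D3(BJ)/def2-SVP in the gas phase.

B: And the standard state?

A: With the harmonic treatment again, the other standard state brings a barrier of 11.1 kcal/mol in free energy (harmonic, 1 M) above the reactant at its lowest located minimum at ωB97M-V/def2-TZVP//B3LYP-D3(BJ)/def2-SVP in the gas phase. With the low modes after Grimme, it brings a barrier of 11.1 kcal/mol in free energy (low modes after Grimme, 1 M) above the reactant at its lowest located minimum at ωB97M-V/def2-TZVP//B3LYP-D3(BJ)/def2-SVP in the gas phase.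

B: All of that rests on one level. What do other levels give on the same structures?

A: On the geometries optimised at B3LYP-D3(BJ)/def2-SVP, the saddle point's and those of the minima on both sides, the barrier in electronic energy above the reactant at its lowest located minimum in the gas phase comes to 10.1 kcal/mol at B3LYP-D3(BJ)/def2-SVP, 12.7 kcal/mol at M06-2X/6-31G(d), 14.2 kcal/mol at PBE0-D3(BJ)/def2-SVP, 13.8 kcal/mol at ωB97X-D/def2-TZVP and 13.0 kcal/mol at ωB97M-V/def2-TZVP.

B: Counted against the level of the geometry, where does each one land? Start anywhere.

A: Going from B3LYP-D3(BJ)/def2-SVP to M06-2X/6-31G(d)//B3LYP-D3(BJ)/def2-SVP, in electronic energy in the gas phase, raises the barrier, counted from the reactant at its lowest located minimum, by 2.6 kcal/mol.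

B: The next?

A: Going from B3LYP-D3(BJ)/def2-SVP to PBE0-D3(BJ)/def2-SVP//B3LYP-D3(BJ)/def2-SVP, in electronic energy in the gas phase, raises the barrier, counted from the reactant at its lowest located minimum, by 4.1 kcal/mol.

B: And the third?

A: Going from B3LYP-D3(BJ)/def2-SVP to ωB97X-D/def2-TZVP//B3LYP-D3(BJ)/def2-SVP, in electronic energy in the gas phase, raises the barrier, counted from the reactant at its lowest located minimum, by 3.6 kcal/mol.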